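Bonds to break in `N#CC[C:2]1=[C:9](C(F)(F)F)[CH2:8][C:7](=[O:6])[CH2:3]1>>N#CC[C:2]([C:9](C(F)(F)F)=[CH2:8])=[CH2:3].[C-:7]#[O+:6]`: C8-C7 and C3-C7, with no bond forming between atoms that start out unbonded. As drawn, from left to right, this step is a cheletropic loss of carbon monoxide from a cyclic ketone to a diene.

The reactant is a five-membered cyclic ketone with one double bond in the ring. C7 is the carbonyl carbon, double-bonded to O6 and held in the ring by the methylene carbons C3 and C8. C3 is attached to C2, C8 is attached to C9, and C9-C2 is the ring double bond. C2 carries a cyanomethyl arm; C9 carries a trifluoromethyl group.

The product side holds two molecules. One is the open-chain diene `[CH2:3]=[C:2](CC#N)[C:9](=[CH2:8])C(F)(F)F`, with C3 and C8 as its terminal methylene ends and C2 and C9 as its inner carbons. The other is carbon monoxide `[C-:7]#[O+:6]`, made of C7 and O6 alone. C2-C3 rises to a double bond, and C8-C9 rises to a double bond. C9-C2 drops to a single bond. C7-O6 is drawn double on the left and triple on the right, with a formal minus charge on C7 and a formal plus charge on O6.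

Each reaction energy is the difference between the separate, relaxed molecules of the two sides: what the product side has, less what the reactant side has; the class is one in which one molecule becomes two; energies, geometries and harmonic frequencies alike come from B3LYP-D3(BJ)/def2-SVP, gas phase; each species counts as an ideal gas at 1 atm, 298.15 K. The electronic reaction energy of this step, 31.4 kcal/mol, becomes 17.9 kcal/mol in free energy: the correction amounts to -13.5 kcal/mol. One molecule ends as two, so vibration has turned into free motion: the entropy term alone comes to -11.2 kcal/mol; zero-point energy and thermal enthalpy make up the other -2.3 kcal/mol of the correction. Class aside, over 8,144 computed steps in which one molecule becomes two, none larger than 24 non-hydrogen atoms, around a median of -15.1 kcal/mol, four in five of the corrections lie from -17.1 kcal/mol to -13.3 kcal/mol; where no class is known, take 15.1 kcal/mol off the electronic reaction energy and keep a margin of 2.0 kcal/mol. That margin comes from the steps counted, most of which lose a small molecule, and does not hold for every class: many steps that split a molecule take off about 18 kcal/mol. -14.8 kcal/mol is the median correction of 454 counted steps of this one class; four in five of them lie from -15.3 kcal/mol to -14.1 kcal/mol; this step's own correction lies over that range. With the class known, take 14.8 kcal/mol off a further step's electronic reaction energy to get the one in free energy, with a margin of 0.7 kcal/mol (how far that range reaches from its median); the two margins come from how far the corrections scatter; the error of the level itself is in neither. On this step, by the count of molecules alone, 31.4 kcal/mol less 15.1 kcal/mol gives 16.3 kcal/mol, 1.6 kcal/mol from the computed 17.9 kcal/mol: inside the count's margin of 2.0 kcal/mol. With the class known, 31.4 kcal/mol less 14.8 kcal/mol comes to 16.6 kcal/mol, which leaves 1.3 kcal/mol to the computed 17.9 kcal/mol, outside the class's margin of 0.7 kcal/mol; here the class's rule comes nearer. On the same geometries the more reliable ωB97M-V/def2-TZVP gives this step an electronic reaction energy of +25.4 kcal/mol.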